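What can be read off the drawing before any number is asked for? In the reactant `N#Cc1cccc([C@H:6]([O:8][CH:5]=[CH2:2])[CH:4]=[CH2:3])c1`, the carbon C6 carries four different things: a hydrogen, the benzene ring with a cyano group in the meta position, the oxygen O8 and the vinyl carbon C4. O8 is bound on its other side to C5 of a second vinyl group. The two ends of the chain, C2 and C3, are plain methylene carbons with nothing on them but hydrogen. The product is `N#Cc1cccc(/[CH:6]=[CH:4]/[CH2:3][CH2:2][CH:5]=[O:8])c1`. C2-C3 forms and O8-C6 breaks. C5-O8 rises to a double bond, the aldehyde group, and C6-C4 rises to a double bond next to the benzene ring. C2-C5 drops to a single bond, and C4-C3 drops to a single bond. At the transition state the reacting atoms form a ring of six atoms, in the boat shape.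

What would one say from the structures alone? The forecaster reasoned that this is a pericyclic shift with a single saddle point, so the path should run without an intermediate. It reasoned that the benzene ring on C6 would stabilise whatever character develops there as the oxygen leaves. The unsubstituted ends C2 and C3 were thought to have no such help, so the carbon-oxygen bond should loosen before the carbon-carbon bond closes. The forecaster judged that the transition state would be central. For the height, it reasoned that the ring on C6 should bring the barrier down from that of an unsubstituted chair path, and that the boat shape should put it up again by a larger amount.

Before the path is followed, two conventions have to be known. On the words used for the bonds: by bond order is meant the Wiberg bond order in the IAO basis, by charge the IAO charge. On the energies: what follows is electronic energy at B3LYP-D3(BJ)/def2-SVP in the gas phase wherever nothing else is named, with each barrier counted from the minimum at the reactant end of the path.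

Where do the atoms stand at the reactant end of the stretch? There, 2% into the stretch of the path in which the bonds change, the electronic energy at B3LYP-D3(BJ)/def2-SVP in the gas phase stands at 15.6 kcal/mol above the minimum at the reactant end of the path; C2-C3 is 2.92 Å long (bond order 0.02), O8-C6 is 1.50 Å long (0.85).

The next thing to know is the top of the path. The saddle point stands for a barrier in electronic energy above the minimum at the reactant end of the path at B3LYP-D3(BJ)/def2-SVP in the gas phase that comes to 26.9 kcal/mol. How firm is that height? On the same geometry, the second functional yields a barrier in electronic energy above the minimum at the reactant end of the path at ωB97M-V/def2-TZVP//B3LYP-D3(BJ)/def2-SVP in the gas phase that comes to 34.4 kcal/mol. On the height of the climb, the blind forecast of 30.0 kcal/mol for the barrier in electronic energy above the minimum at the reactant end of the path at B3LYP-D3(BJ)/def2-SVP in the gas phase was 3.1 kcal/mol too high.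

Where along the bond changes does this top lie? The blind forecast that the transition state would be central holds: judged by how far the bond changes have come, the transition state is central.

Which of the two bonds moves when? As to the sequence, the forecast that O8-C6 would change before C2-C3 along the path holds: along the path O8-C6 changes before C2-C3.

What is left of the old bond, and how much of the new one is there, on the way down to the aldehyde? Past the top, 75% into the stretch of the path in which the bonds change, the electronic energy at B3LYP-D3(BJ)/def2-SVP in the gas phase stands at 15.4 kcal/mol above the minimum at the reactant end of the path; C2-C3 is 2.09 Å long (bond order 0.67), O8-C6 is 2.33 Å long (0.08).

One question remains, whether anything interrupts the path between its two ends. The blind forecast that the path would run in one stage holds: the path runs in one stage.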